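The forecaster could see the two structures, the bonds that change, the level and the medium, and it could see no number from the calculation. A chemist reading the result starts from the same drawing: `Clc1cccc([N:8]=[N+:7]=[N-:1])c1.CO/[CH:5]=[CH:4]/[N+](=O)[O-]>>CO[C@@H:5]1[N:8](c2cccc(Cl)c2)[N:7]=[N:1][C@H:4]1[N+](=O)[O-]`. As drawn, from left to right, this step is a 1,3-dipolar cycloaddition of an azide to an alkene. Partner A is `[N-:1]=[N+:7]=[N:8]c1cccc(Cl)c1`, which bears N1, N7 and N8, and partner B is `CO/[CH:5]=[CH:4]/[N+](=O)[O-]`, which bears C4 and C5.

Take the drawing piece by piece. In partner A a chain of three nitrogens hangs off a benzene ring. N8 is the nitrogen on the ring and N1 is the free end of the chain, and the ring carries a chlorine meta to that chain. Partner B is a two-carbon alkene: C5 bears a methoxy group, C4 bears a nitro group, and each carbon keeps one hydrogen. The drawn product pairs N8 with C5 and N1 with C4. Two bonds form, N8-C5 and N1-C4. C5-C4 drops to a single bond, and so does N7-N8. The product is a five-membered ring of three nitrogens and two carbons, with the aryl group on a ring nitrogen and the methoxy and nitro groups on the two ring carbons.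

With that much in hand, the forecaster reasoned that the alkene would be strongly polarized. It expected the methoxy group to push electrons into the double bond and the nitro group to pull them out. It thought C5 would be the electrophilic end of the alkene. The forecaster judged N8 to be the nucleophilic end of the azide. The pairing of N8 with C5 should then be the charge-matched one, and N1-C4 should trail it. From this the forecaster expected N8-C5 to be clearly shorter than N1-C4 at the transition state. On the barrier, the forecaster reasoned that two molecules becoming one should pay an entropy cost in free energy. It expected the polar match to lower the electronic part. It expected the methoxy group to stabilize the starting alkene, which would work the other way. The forecaster judged that the transition state would be central because the ring shape would already be set.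

Now the calculation. The path has a single stage, and its saddle point has a single imaginary frequency of 372i cm-1. The optimised structure has N8-C5 at 2.09 Å at the transition state. The forecast of 2.05 Å for N8-C5 was 0.04 Å too short, which counts as a hit. Now the other new bond: the same structure has N1-C4 at 2.11 Å. The forecast of 2.45 Å for N1-C4 was 0.34 Å too long. In the finished ring, the path ends with N8-C5 at 1.46 Å at the product end of the path and N1-C4 at 1.47 Å.

The bond orders are of Wiberg's kind, in the IAO basis and the charges are IAO charges, at B3LYP-D3(BJ)/def2-SVP. With that yardstick, how far have the bonds come? The saddle point carries a bond order of 0.34 for N8-C5 at the transition state and a bond order of 0.38 for N1-C4. The two old bonds at the same point show a bond order of 1.35 for C5-C4 and a bond order of 2.07 for N1-N7. The two forming bonds have made 37% of their change in bond order on average, with a synchronicity of 0.97 at the transition state. The blind forecast that the transition state would be central does not hold: the saddle point is early.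

Next comes the cost of getting there. Unless something else is named, an energy here is a free energy (harmonic, 1 atm) at ωB97M-V/def2-TZVP on geometries from B3LYP-D3(BJ)/def2-SVP in the gas phase and a barrier is counted from the separated molecules. The 23.7 kcal/mol of electronic energy to distort partner A, the 10.2 kcal/mol of electronic energy to distort partner B and the electronic interaction energy of -19.8 kcal/mol between them add up to the barrier of 14.1 kcal/mol in electronic energy above the separated molecules at B3LYP-D3(BJ)/def2-SVP in the gas phase. Orbitals and charge come next. The gap from the HOMO of partner A to the LUMO of partner B at B3LYP-D3(BJ)/def2-SVP, 4.4 eV, is smaller than the gap from the HOMO of partner B to the LUMO of partner A at B3LYP-D3(BJ)/def2-SVP, 6.2 eV. Between the partners, partner A has taken up 0.05 e of charge at the transition state and partner B has given up 0.05 e of charge at the transition state. Over the whole step the calculation gives a -9.6 kcal/mol reaction energy between the separate, relaxed molecules of the two sides, in free energy (harmonic, 1 atm) at ωB97M-V/def2-TZVP//B3LYP-D3(BJ)/def2-SVP in the gas phase. The height of the climb comes last. Level after level on the same structures (the saddle point and the minima on both sides, from B3LYP-D3(BJ)/def2-SVP), the barrier in free energy (harmonic, 1 atm) above the separated molecules in the gas phase reads 27.2 kcal/mol at B3LYP-D3(BJ)/def2-SVP, 34.0 kcal/mol at B3LYP/6-31G(d), 31.5 kcal/mol at B3LYP-D3(BJ)/def2-TZVP, 35.6 kcal/mol at ωB97X-D/def2-TZVP and 32.8 kcal/mol at ωB97M-V/def2-TZVP. The blind forecast of 26.0 kcal/mol for the barrier in free energy (harmonic, 1 atm) above the separated molecules at ωB97M-V/def2-TZVP//B3LYP-D3(BJ)/def2-SVP in the gas phase was 6.8 kcal/mol too low.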